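I begin with the groups on the reacting atoms in `C/[CH:5]=[CH:3]/[CH:2]=[CH:6]/C.COCC[CH:9]=[O:4]>>COCC[C@@H:9]1[C@@H:5](C)[CH:3]=[CH:2][C@@H:6](C)[O:4]1`. A methyl group sits on C5 and another on C6. C3 and C2 carry only hydrogen. C9 is the carbonyl carbon of the aldehyde `COCC[CH:9]=[O:4]`, and O4 is its oxygen. On C9 sits a methylene, and that methylene carries a methoxymethyl group. In the second member the aldehyde is `O=CCC(F)F`, and its methylene carries a difluoromethyl group. The diene `C/C=C/C=C/C` stays as it is.

That is the one change. It stands on no reacting atom and next to none, with the methylene between it and C9.

Now the bonds. C5-C9 forms and C6-O4 forms, so a ring of six atoms closes. C9-O4 drops to a single bond. C5-C3 and C2-C6 drop to single bonds, and C3-C2 rises to a double bond. I commit to that reading of the drawing.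

Next comes the forecast made from the structures alone. The forecaster reasoned that electrons would flow from the diene into the carbonyl. Anything lowering the acceptor orbital of the carbonyl should then lower the barrier. Two fluorines on one carbon should pull electron density harder than a single ether oxygen. The forecaster thought that this pull would make the carbonyl a better acceptor and would ease the negative charge on O4. The methoxymethyl group was thought to be only mildly withdrawing. The intervening methylene should keep the effect in check. The forecaster expected the difluoromethyl member to have the lower barrier by a definite gap.

Unless something else is named, an energy here is an electronic energy at ωB97M-V/def2-TZVP on geometries from B3LYP-D3(BJ)/def2-SVP in the gas phase and a barrier is counted from the separated molecules. Each member's transition state is the exo one; the endo paths are not compared here. The blind forecast that the difluoromethyl member would have the lower barrier holds: the barrier in electronic energy above the separated molecules at ωB97M-V/def2-TZVP//B3LYP-D3(BJ)/def2-SVP in the gas phase for the difluoromethyl member, 22.5 kcal/mol, is lower than that for the methoxymethyl member, 26.9 kcal/mol. On the size of the gap, the blind forecast of 1.5 kcal/mol for the gap by which the difluoromethyl member would lie below the other, both barriers taken in electronic energy above the separated molecules at ωB97M-V/def2-TZVP//B3LYP-D3(BJ)/def2-SVP in the gas phase, came out 2.9 kcal/mol too small. I write the result down as one line: the barrier in electronic energy above the separated molecules at ωB97M-V/def2-TZVP//B3LYP-D3(BJ)/def2-SVP in the gas phase of the difluoromethyl member lies 4.4 kcal/mol below that of the methoxymethyl member.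

Now I turn to each member's transition state. I ask how far C5-C9 and C6-O4 have come, and what charges sit on C5, C6, C9 and O4. Charges are IAO charges and bond orders are Wiberg bond orders in the IAO basis, at B3LYP-D3(BJ)/def2-SVP. The two members are about the same in the mean share of their change in bond order that the two forming bonds have made, the charge on C5, the charge on C6, the charge on C9, the charge on O4 and the synchronicity, all at the transition state.

Where does the saddle point stand on the path? The transition state is central in both members.

I move on to where the step ends. In the calculation, the reaction energy in electronic energy between the separate, relaxed molecules of the two sides at ωB97M-V/def2-TZVP//B3LYP-D3(BJ)/def2-SVP in the gas phase for the methoxymethyl member, -27.0 kcal/mol, is higher than that for the difluoromethyl member, -29.3 kcal/mol.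

One check remains, on the method that built the geometries: the barrier in electronic energy above the separated molecules at B3LYP-D3(BJ)/def2-SVP in the gas phase for the methoxymethyl member, 21.9 kcal/mol, is higher than that for the difluoromethyl member, 15.7 kcal/mol.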